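A silyl group and a pentafluorophenyl group sit on neighbouring carbon atoms of a five-membered ring in the reactant of the step `Fc1c(F)c(F)c([C:9]2=[CH:3][CH:7]=[CH:1][C@@H:4]2[SiH3:6])c(F)c1F>>Fc1c(F)c(F)c([C@@:9]2([SiH3:6])[CH:3]=[CH:7][CH:1]=[CH:4]2)c(F)c1F`. The step drawn here, read from left to right, is a [1,5]-sigmatropic shift of a silyl group around a cyclopentadiene ring. The reactant is a cyclopentadiene with two ring double bonds and one saturated ring carbon. That saturated carbon is C4: it bears the silyl group through Si6, along with one hydrogen, and its ring neighbours are C1 and C9. C9 is a doubly bonded ring carbon with no hydrogen; it carries the pentafluorophenyl group, whose six-membered ring has a fluorine atom on each of five carbons. The two double bonds of the reactant are C9-C3 and C7-C1, and the single bond C3-C7 joins them. C3, C7 and C1 each carry one hydrogen, and the silicon atom bears three hydrogens. Silicon passes between neighbouring ring atoms in this step: the Si6-C9 bond forms and the Si6-C4 bond breaks. Within the ring, C9-C3 drops to a single bond and C7-C1 drops to a single bond, while C4-C1 rises to a double bond and C3-C7 rises to a double bond. The product has its saturated ring carbon at C9, which now bears the silyl group and the pentafluorophenyl group on the same atom, and C4 is now a doubly bonded ring carbon that keeps its hydrogen. Geometries from B3LYP-D3(BJ)/def2-SVP; on them electronic energies in the gas phase, barriers from the reactant at its lowest located minimum. At M06-2X/def2-TZVP this step's barrier is 14.8 kcal/mol, at ωB97M-V/def2-TZVP 15.4 kcal/mol: a move by +0.6 kcal/mol. Among the 212 steps of its class computed alike the median move is +1.0 kcal/mol; between +0.7 kcal/mol and +1.1 kcal/mol lie eight of ten: this step lies under the lower end of that span. The barrier at M06-2X/def2-TZVP with the class's median added came within 0.3 kcal/mol of the barrier at ωB97M-V/def2-TZVP in eight of ten or more of these steps: allow for as much on a next step of the class. Tried on this step: 15.8 kcal/mol expected, 15.4 kcal/mol found at ωB97M-V/def2-TZVP: off by 0.4 kcal/mol, outside the allowance.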